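How high is the barrier when the cyclohexyl nitrile oxide adds to the vinyl group of the substrate in `[CH:7](=[CH2:1])[C@@]1(C)[C@@H](C[C@@H](CC1)C(C)=C)C(COC(c1ccccc1C(O)=O)=O)=C.[N+:6]([O-:4])#[C:2]C1CCCCC1>>CC([C@H]1C[C@H]([C@]([C@H:7]2[O:4][N:6]=[C:2](C3CCCCC3)[CH2:1]2)(CC1)C)C(=C)COC(c1c(C(=O)O)cccc1)=O)=C`, and how far apart are the reacting atoms at the saddle point?

The forecaster thought that the two new bonds should form in one step, though unevenly. The forecaster had the structures, the changing bonds, the method and the questions, and no number.

Let me show you what those structures hold. In the substrate, C1 is the terminal carbon of the vinyl group and C7 is its inner carbon. C7 is attached to a ring carbon that also carries a methyl group. In the nitrile oxide, C2 bears the cyclohexyl ring and is triply bonded to N6, and N6 bears O4. The bonds C1-C2 and C7-O4 form. The product holds a new five-membered ring.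

Now take the forecaster's reasoning on the two distances. The forecaster reasoned that C1 is open and that C2 must bend substantially to engage it. It concluded that C1-C2 should be the further formed of the two bonds at the saddle point. It argued that C7-O4 should stay longer because oxygen would bond at longer range and the neighbouring quaternary carbon would keep O4 farther away.

For the barrier, the forecaster judged the nitrile oxide a reactive partner and the addition strongly exothermic. Then it reasoned that two features should push the barrier up. The forecaster reasoned that the quaternary carbon next to C7 would make the approach of the dipole costlier. It reasoned that the two partners would be bound to each other before reaction, and that part of this attraction would be lost at the transition state. It judged that the alkyl substituent would give only a slight electronic benefit, and that this benefit would not offset those two effects. It expected the cyclohexyl group on C2 to add little.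

Now to the calculation.

In kind, the step is a cycloaddition of a nitrile oxide to a terminal alkene.

A neural network potential named OrbMol v2 gave the energies and structures. The potential approximates ωB97M-V/def2-TZVPD. A small network taught on like steps at the potential's target DFT level corrected geometries and energies alike.

Barriers are counted from the complex of the two partners, in gas-phase electronic energy.

You asked how high, and the calculation shows a 17.2 kcal/mol barrier. The blind forecast of 17.0 kcal/mol for the barrier ended up 0.2 kcal/mol too low. The barrier counts from a single arrangement and conformer of the partners, and a lower one is not ruled out.

The whole step carries an energy of reaction of -44.1 kcal/mol, from the first minimum to the last.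

Next, the bonds themselves. The charges and the Wiberg bond orders come from GFN2-xTB. The new bonds show a bond order of 0.27 for C1-C2 at the saddle and a bond order of 0.16 for C7-O4. Beside these, the calculation returns a bond order of 1.68 for C1-C7, a bond order of 2.13 for C2-N6 and a bond order of 1.30 for N6-O4.

Now for the distances you asked about. The two new bonds come out with a C1-C2 distance of 1.51 Å at the product end of the path and C7-O4 at 1.46 Å at the end of the path. The computed saddle point shows C1-C2 of length 2.15 Å. The forecast of 2.22 Å for C1-C2 proved 0.07 Å too long. For the carbon-oxygen bond, the same structure gives a C7-O4 distance of 2.39 Å at the saddle. The forecast of 2.42 Å for C7-O4 ended up 0.03 Å too long. The drawing leaves out a hydrogen bond from a hydroxyl hydrogen to O4, present at all three points.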